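`CC[n:2]1[n:9][c:4](-c2ccc(OC)cc2)[o:8][c:5]1=O`

How far apart are the two reaction energies quoted for this step, and in which direction does the correction between them run?

An ethyl group sits on N2, a para-methoxyphenyl group on C4 and a carbonyl oxygen on C5, as the reaction shows: `CC[n:2]1[n:9][c:4](-c2ccc(OC)cc2)[o:8][c:5]1=O>>CC[N-:2][N+:9]#[C:4]c1ccc(OC)cc1.O=[C:5]=[O:8]`. As drawn, from left to right, this step is a loss of carbon dioxide from a 1,3,4-oxadiazol-2(3H)-one to a nitrile imine.

The left side holds one molecule, a neutral five-membered ring made of N2, N9, C4, O8 and C5, with no formal charge on any atom. The right side holds two molecules, and every atom of the ring stands in one of them. Two ring bonds are gone on the product side: C4-O8 breaks and N2-C5 breaks. These two breaks divide the ring into an open chain of N2, N9 and C4 and a unit of C5 and O8, to which the carbonyl oxygen belongs. No new bond joins two atoms that were apart in the reactant.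

One product is the open chain. It carries a formal negative charge on N2 and a formal positive charge on N9, and these two charges cancel, leaving a neutral molecule. Drawn with localised bonds, the ring has a double bond between C4 and N9; on the product side, C4-N9 is drawn as a triple bond. The other product is carbon dioxide, whose carbon is C5. C5-O8, a single bond in the ring, rises to a double bond, and C5 then bears two double bonds to oxygen, one of them the former carbonyl group.

Throughout this class one molecule becomes two; for both reaction energies the reactant side's energy is taken off the product side's: a difference between the separate, relaxed molecules of the two sides; everything here is at B3LYP-D3(BJ)/def2-SVP in the gas phase, the geometries and harmonic frequencies too; each species counts as an ideal gas at 1 atm, 298.15 K. A correction of -16.1 kcal/mol leads from this step's reaction energy of 50.1 kcal/mol in electronic energy to 34.0 kcal/mol in free energy. By itself the entropy term is -13.4 kcal/mol: each of the two products has translation and rotation of its own, where the one reactant had a single share; the remaining -2.7 kcal/mol of the correction comes from zero-point energy and thermal enthalpy. Whatever the class, over 8,144 computed steps in which one molecule becomes two, the largest with 24 non-hydrogen atoms, around a median of -15.1 kcal/mol, four in five of the corrections lie from -17.1 kcal/mol to -13.3 kcal/mol; where no class is known, take 15.1 kcal/mol off the electronic reaction energy and keep a margin of 2.0 kcal/mol. The margin is too narrow for some kinds of splitting, though, which take off about 18 kcal/mol. The 111 steps counted for this class have their median correction at -16.4 kcal/mol, and four in five of the corrections lie between -16.9 kcal/mol and -15.7 kcal/mol; this step's own correction lies inside that range. For a further step of the class: take 16.4 kcal/mol off its electronic reaction energy to obtain the one in free energy; margin 0.7 kcal/mol (how far that range reaches from its median); it is the correction's spread that the margin measures: how accurate the reaction energy is at this level is another matter. On this step, by the count of molecules alone, 50.1 kcal/mol less 15.1 kcal/mol gives 35.0 kcal/mol, 1.0 kcal/mol from the computed 34.0 kcal/mol: inside the count's margin of 2.0 kcal/mol. The class's rule yields 50.1 kcal/mol less 16.4 kcal/mol, that is 33.7 kcal/mol, and leaves 0.3 kcal/mol to the computed 34.0 kcal/mol: inside the class's margin of 0.7 kcal/mol; of the two the class's rule lands nearer.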